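A: Read `COCc1ccc([CH2:7][c:3]2[n:8][o:2][c:9](=O)[o:1]2)cc1>>COCc1ccc([CH2:7][N:8]=[C:3]=[O:1])cc1.O=[C:9]=[O:2]` from its left side. C3 carries the methylene C7, and C7 is bonded to a benzene ring with a methoxymethyl group at the para position. C3 also belongs to a ring of five atoms, C3, N8, O2, C9 and O1, and C9 bears a carbonyl oxygen.

B: And the right side?

A: There C7 is bonded to N8, N8 to C3 and C3 to O1. C9 leaves with O2 and its carbonyl oxygen.

B: Which bonds have to change?

A: C7-N8 forms. C7-C3 breaks, N8-O2 breaks and C9-O1 breaks. C3-O1 rises to a double bond. O2-C9 rises to a double bond.

B: What do you call the step?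

A: The step drawn here, read from left to right, is a loss of carbon dioxide from a dioxazolone to an isocyanate (the Lossen type).

B: Where do the structures come from?

A: The saddle point and the minima on both sides were optimised at B3LYP-D3(BJ)/def2-SVP. Every other level here is a single point on those structures.

B: Then two questions are open. How high is the barrier, and how far does the number differ from level to level?

A: The level is B3LYP-D3(BJ)/def2-SVP in the gas phase and the energies are given in electronic energy, unless something else is named; a barrier is counted from the reactant at its lowest located minimum. The calculation gives a 37.4 kcal/mol barrier in electronic energy above the reactant at its lowest located minimum at B3LYP-D3(BJ)/def2-SVP in the gas phase. The step as a whole comes with a -38.4 kcal/mol reaction energy in electronic energy between the separate, relaxed molecules of the two sides at B3LYP-D3(BJ)/def2-SVP in the gas phase.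

B: Now B3LYP/6-31G(d)?

A: That single point yields a 37.4 kcal/mol barrier in electronic energy above the reactant at its lowest located minimum at B3LYP/6-31G(d)//B3LYP-D3(BJ)/def2-SVP in the gas phase. For the step as a whole there is a -37.2 kcal/mol reaction energy in electronic energy between the separate, relaxed molecules of the two sides at B3LYP/6-31G(d)//B3LYP-D3(BJ)/def2-SVP in the gas phase. In electronic energy in the gas phase, the change from B3LYP-D3(BJ)/def2-SVP to B3LYP/6-31G(d)//B3LYP-D3(BJ)/def2-SVP moves the barrier, counted from the reactant at its lowest located minimum, by 0.0 kcal/mol, which counts as about the same.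

B: And B3LYP/def2-SVP, on the same structures?

A: Here the saddle point carries a 37.8 kcal/mol barrier in electronic energy above the reactant at its lowest located minimum at B3LYP/def2-SVP//B3LYP-D3(BJ)/def2-SVP in the gas phase. Next comes a -41.6 kcal/mol reaction energy in electronic energy between the separate, relaxed molecules of the two sides at B3LYP/def2-SVP//B3LYP-D3(BJ)/def2-SVP in the gas phase. In electronic energy in the gas phase, the change from B3LYP-D3(BJ)/def2-SVP to B3LYP/def2-SVP//B3LYP-D3(BJ)/def2-SVP moves the barrier, counted from the reactant at its lowest located minimum, by 0.4 kcal/mol, which counts as about the same.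

B: What about PBE0-D3(BJ)/def2-SVP?

A: The same saddle point now has a 45.2 kcal/mol barrier in electronic energy above the reactant at its lowest located minimum at PBE0-D3(BJ)/def2-SVP//B3LYP-D3(BJ)/def2-SVP in the gas phase. The two sides stand at a -32.6 kcal/mol reaction energy in electronic energy between the separate, relaxed molecules of the two sides at PBE0-D3(BJ)/def2-SVP//B3LYP-D3(BJ)/def2-SVP in the gas phase. In electronic energy in the gas phase, the change from B3LYP-D3(BJ)/def2-SVP to PBE0-D3(BJ)/def2-SVP//B3LYP-D3(BJ)/def2-SVP raises the barrier, counted from the reactant at its lowest located minimum, by 7.8 kcal/mol.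

B: That leaves ωB97M-V/def2-TZVP.

A: The saddle point there comes out with a 42.0 kcal/mol barrier in electronic energy above the reactant at its lowest located minimum at ωB97M-V/def2-TZVP//B3LYP-D3(BJ)/def2-SVP in the gas phase. The step carries a -35.3 kcal/mol reaction energy in electronic energy between the separate, relaxed molecules of the two sides at ωB97M-V/def2-TZVP//B3LYP-D3(BJ)/def2-SVP in the gas phase. In electronic energy in the gas phase, the change from B3LYP-D3(BJ)/def2-SVP to ωB97M-V/def2-TZVP//B3LYP-D3(BJ)/def2-SVP raises the barrier, counted from the reactant at its lowest located minimum, by 4.6 kcal/mol.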